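Look first at what sits around the atoms that have to react. One molecule is `C=C/[CH:9]=[N+:2](/C)[O-:5]`: C9 is double-bonded to N2 and carries a vinyl group, N2 carries a methyl group and a formal positive charge, and O5 on N2 carries a formal negative charge. The other is `CC(=O)N(C)C[C:6]#[CH:7]`, an alkyne open at one end. C7 carries a hydrogen and nothing else, while C6 carries a methylene group tied to the amide nitrogen, and that nitrogen has a methyl group and an acetyl group.

C9 and O5 are the two ends that reach for the alkyne, and the alkyne offers two carbons. That gives two ways to pair them. On the substituted carbon at oxygen path, drawn as `C=C/[CH:9]=[N+:2](/C)[O-:5].CC(=O)N(C)C[C:6]#[CH:7]>>C=C[C@@H:9]1[N:2](C)[O:5][C:6](CN(C)C(C)=O)=[CH:7]1`, C9-C7 and O5-C6 form. On the substituted carbon at carbon path, drawn as `C=C/[CH:9]=[N+:2](/C)[O-:5].CC(=O)N(C)C[C:6]#[CH:7]>>C=C[C@H:9]1[N:2](C)[O:5][CH:7]=[C:6]1CN(C)C(C)=O`, C9-C6 and O5-C7 form. Either way C9-N2 drops to a single bond, the triple bond between C6 and C7 ends as a double bond, and a five-membered ring closes.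

The forecaster mistook C9 for the nucleophile-like end, which in a nitrone like this one is the oxygen, O5. On that premise, it expected C9 to seek the alkyne carbon with the larger accepting coefficient and the more open approach, and it judged that both would point to C7. The forecaster thought that small O5 would tolerate a substituted carbon. It reasoned that the vinyl group on C9 and the methyl group on N2 would get in the way of the amide-bearing methylene. The forecaster expected that the substituted carbon at oxygen path would have the lower barrier. It also guessed a value for the gap between the two barriers.

Unless the sentence names something else, read every energy as electronic energy at ωB97M-V/def2-TZVP on geometries from B3LYP-D3(BJ)/def2-SVP in the gas phase and every barrier as measured from the separated molecules. On the order of the two barriers, the blind forecast that the substituted carbon at oxygen path would have the lower barrier holds: the barrier in electronic energy above the separated molecules at ωB97M-V/def2-TZVP//B3LYP-D3(BJ)/def2-SVP in the gas phase on the substituted carbon at carbon path, 12.8 kcal/mol, is higher than that on the substituted carbon at oxygen path, 11.6 kcal/mol. The blind forecast of 2.5 kcal/mol for the gap by which the substituted carbon at oxygen path would lie below the other, both barriers taken in electronic energy above the separated molecules at ωB97M-V/def2-TZVP//B3LYP-D3(BJ)/def2-SVP in the gas phase, came out 1.3 kcal/mol too large, which counts as a hit.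

That leaves the saddle points, where the reacting atoms form a ring of five atoms on each path. The bond orders are of Wiberg's kind, in the IAO basis, at B3LYP-D3(BJ)/def2-SVP. The questions at each saddle point are plain ones: how long are the new bonds, and how far have they come? The calculation has C9-C7 at 2.19 Å and O5-C6 at 2.06 Å at the transition state of the substituted carbon at oxygen path. There, C9-C7 has covered 35% of the way to its product bond order, and O5-C6 has covered 31% of the way to its product bond order.

Turning to the other pairing, the optimised structure has C9-C6 at 2.25 Å and O5-C7 at 1.99 Å at the transition state of the substituted carbon at carbon path. On this path, C9-C6 has covered 31% of the way to its product bond order, and O5-C7 has covered 35% of the way to its product bond order. At the transition state of the substituted carbon at carbon path, O5-C7 and C9-C6 are about equally far along. The transition state is early in both paths.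

Now the two paths side by side: the substituted carbon at oxygen path is favoured over the substituted carbon at carbon path, of the paths computed. Set as one pair, the barrier in electronic energy above the separated molecules at ωB97M-V/def2-TZVP//B3LYP-D3(BJ)/def2-SVP in the gas phase of the substituted carbon at carbon path lies 1.2 kcal/mol above that of the substituted carbon at oxygen path. The products are `C=C[C@H]1C=C(CN(C)C(C)=O)ON1C` and `C=C[C@@H]1C(CN(C)C(C)=O)=CON1C`, and the reaction energy in electronic energy between the separate, relaxed molecules of the two sides at ωB97M-V/def2-TZVP//B3LYP-D3(BJ)/def2-SVP in the gas phase on the substituted carbon at oxygen path, -48.7 kcal/mol, and that on the substituted carbon at carbon path, -47.9 kcal/mol, are about the same. The same two saddle points also have a second pair of barriers: the barrier in electronic energy above the separated molecules at B3LYP-D3(BJ)/def2-SVP in the gas phase on the substituted carbon at oxygen path, 8.1 kcal/mol, and that on the substituted carbon at carbon path, 8.8 kcal/mol, are about the same.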